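The forecaster's first look fell on this drawing: `FC(F)(F)[C:5]([CH:8]=[CH2:4])=[CH2:2].O=C/[CH:7]=[CH:1]/C(F)(F)F>>O=C[C@H:7]1[CH2:4][CH:8]=[C:5](C(F)(F)F)[CH2:2][C@@H:1]1C(F)(F)F`. The step drawn here, read from left to right, is a Diels-Alder reaction. Partner A is `[CH2:4]=[CH:8][C:5](=[CH2:2])C(F)(F)F`, which bears C2, C4, C5 and C8, and partner B is `O=C/[CH:7]=[CH:1]/C(F)(F)F`, which bears C1 and C7.

Before I follow that look, I read the drawing myself. Two bonds must form, C4-C7 and C2-C1. C8-C5 rises to a double bond. C4-C8, C5-C2 and C7-C1 each drop to a single bond. A trifluoromethyl group sits on C5 and another on C1. An aldehyde group sits on C7. The product holds a ring of six atoms as drawn.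

Now I retrace the forecast, step by step. The forecaster reasoned that the aldehyde and the trifluoromethyl group would pull electron density out of the C7-C1 double bond. It judged that partner B should be a good acceptor. It thought that the trifluoromethyl group on C5 would lower the donor ability of partner A. The forecaster expected a barrier somewhat above that of a simple diene with a plain aldehyde partner. The forecaster reasoned that C1 would be the more electrophilic end because it stands remote from the aldehyde. C2 should then attack C1 at closer range. C2-C1 should be the shorter forming bond, and C4-C7 should stay the longer one. It reasoned that electron-poor partners on both sides should put the transition state at the centre of the path. That transition state would stand midway between reactants and product. That is the forecast. I add nothing to it.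

Now the calculation. This transition state is exo, with the aldehyde's carbonyl group s-cis to the C7-C1 double bond, and its reacting atoms form a ring of six atoms. I begin with the forming bond at C7. The optimised structure has C4-C7 at 2.49 Å at the transition state. The forecast of 2.40 Å for C4-C7 came out 0.09 Å too short, which counts as a hit. One bond done. The forming bond at C1 comes next. The same structure has C2-C1 at 2.14 Å. The forecast of 2.25 Å for C2-C1 came out 0.11 Å too long, which counts as a hit. I set the two side by side. C4-C7 at the transition state, 2.49 Å, is longer than C2-C1, 2.14 Å. For scale, I look at C4-C7 at 1.55 Å at the product end of the path and C2-C1 at 1.55 Å.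

How far have the bonds come? The charges are IAO charges and the bond orders are of Wiberg's kind, in the IAO basis, at B3LYP-D3(BJ)/def2-SVP. The forming bonds carry a bond order of 0.24 for C4-C7 at the transition state and a bond order of 0.40 for C2-C1. Inside partner A I find a bond order of 1.31 for C8-C5, a bond order of 1.60 for C4-C8 and a bond order of 1.45 for C5-C2. Partner B has a bond order of 1.45 for C7-C1. I turn those orders into progress. C4-C7 has made 25% of its change in bond order, and C2-C1 has made 40% of its change in bond order. The two forming bonds have made 33% of their change in bond order on average. The blind forecast that the transition state would be central does not hold: this is an early transition state. Between the two forming bonds, at the transition state, C4-C7 is less advanced than C2-C1. The path itself is next. The path has a single stage. That settles the geometry. I move on.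

Energy is the last question. Unless something else is named, an energy here is an electronic energy at ωB97M-V/def2-TZVP on geometries from B3LYP-D3(BJ)/def2-SVP in the gas phase, and a barrier is counted from the separated molecules. The orbitals come next. I note the HOMO of partner A at -7.2 eV at B3LYP-D3(BJ)/def2-SVP and the LUMO of partner B at -2.8 eV at B3LYP-D3(BJ)/def2-SVP. I set beside them the HOMO of partner B at -7.7 eV at B3LYP-D3(BJ)/def2-SVP and the LUMO of partner A at -1.6 eV at B3LYP-D3(BJ)/def2-SVP. The gap from the HOMO of partner A to the LUMO of partner B at B3LYP-D3(BJ)/def2-SVP, 4.4 eV, is smaller than the gap from the HOMO of partner B to the LUMO of partner A at B3LYP-D3(BJ)/def2-SVP, 6.2 eV. Does charge pass between the partners? Partner A has given up 0.13 e of charge at the transition state, and partner B has taken up 0.13 e of charge at the transition state. The step as a whole comes with a reaction energy in electronic energy between the separate, relaxed molecules of the two sides at ωB97M-V/def2-TZVP//B3LYP-D3(BJ)/def2-SVP in the gas phase that comes to -51.3 kcal/mol.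

Now the cost of reaching the transition state. The electronic distortion energy of partner A at B3LYP-D3(BJ)/def2-SVP in the gas phase, 16.1 kcal/mol, is larger than that of partner B, 11.1 kcal/mol. The 16.1 kcal/mol of electronic energy to distort partner A, the 11.1 kcal/mol of electronic energy to distort partner B and the electronic interaction energy of -21.0 kcal/mol between them add up to the barrier of 6.2 kcal/mol in electronic energy above the separated molecules at B3LYP-D3(BJ)/def2-SVP in the gas phase. I commit to one figure last. The calculation arrives at a barrier in electronic energy above the separated molecules at ωB97M-V/def2-TZVP//B3LYP-D3(BJ)/def2-SVP in the gas phase that comes to 14.3 kcal/mol. The blind forecast of 23.0 kcal/mol for the barrier in electronic energy above the separated molecules at ωB97M-V/def2-TZVP//B3LYP-D3(BJ)/def2-SVP in the gas phase came out 8.7 kcal/mol too high.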